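`CCC[C:1]#[N+:6][CH2-:2].COC(=O)[C:9]#[N:7]`

Two bonds have to be made in this case, C1-C9 and C2-N7, and neither side of the scheme draws a bond as broken. The reaction as drawn is `CCC[C:1]#[N+:6][CH2-:2].COC(=O)[C:9]#[N:7]>>CCC[C:1]1=[N:6][CH2:2][N:7]=[C:9]1C(=O)OC`. The step drawn here, read from left to right, is a 1,3-dipolar cycloaddition of a nitrile ylide to a cyano group.

The structures settle a good deal of the bookkeeping. In the first reactant, C1 bears the propyl chain and is joined by a triple bond to N6, which carries a formal positive charge. N6 is bonded in turn to C2, a methylene carbon with a formal negative charge. In the second reactant, C9 bears the ester group and is joined by a triple bond to N7. The new C1-C9 bond joins the carbon bearing the propyl chain to the carbon bearing the ester group, and the new C2-N7 bond joins the methylene carbon to the nitrogen of the cyano group. C1-N6 and C9-N7 are each drawn as a triple bond on the left and as a double bond on the right, whereas C2-N6 is drawn as a single bond on both sides. The drawn product holds a five-membered ring with two ring nitrogens. The ring atoms C1, N6 and C2 come from the first reactant, and C9 and N7 come from the second.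

For the discussion of the path, energies are given in electronic energy at B3LYP-D3(BJ)/def2-SVP in the gas phase and a barrier is counted from the complex of the two partners, unless something else is named. By bond order is meant the Wiberg bond order in the IAO basis. The two distances to watch are those of C1-C9 and C2-N7. 1% of the way along the stretch of the path in which the bonds change, the electronic energy at B3LYP-D3(BJ)/def2-SVP in the gas phase lies 3.2 kcal/mol above the complex of the two partners; C1-C9 measures 2.64 Å (bond order 0.06), C2-N7 measures 2.88 Å (0.06).

Where on this stretch does the transition state lie? 39% of the stretch of the path in which the bonds change lies before the transition state. Measured by bond order, how far have the two forming bonds come at that point? The two forming bonds have made 22% of their change in bond order at the transition state, on average: by that measure (under 40% early, over 60% late) it is early; where it lies on the way, in per cent of the stretch, is another measure. How high does the transition state stand? The calculation arrives at a barrier that comes to 6.9 kcal/mol in electronic energy above the complex of the two partners at B3LYP-D3(BJ)/def2-SVP in the gas phase. Beside it stands a barrier that comes to 7.6 kcal/mol in electronic energy above the complex of the two partners at ωB97M-V/def2-TZVP//B3LYP-D3(BJ)/def2-SVP in the gas phase. Along the path the bonds change in one stage.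

What do C1-C9 and C2-N7 measure towards the close of the stretch? 97% of the way along the stretch of the path in which the bonds change, the electronic energy at B3LYP-D3(BJ)/def2-SVP in the gas phase lies 47.1 kcal/mol below the complex of the two partners; C1-C9 measures 1.57 Å (bond order 0.97), C2-N7 measures 1.57 Å (0.95). At 97% of that stretch the path is not yet at its end: the energy there lies 11.2 kcal/mol above the minimum at the product end of the path. The step as drawn carries a reaction energy of -58.3 kcal/mol in electronic energy between the minima at the two ends of the path at B3LYP-D3(BJ)/def2-SVP in the gas phase.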